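Look at the reaction on the board and start with the groups on the reacting atoms: `C[C:9](C)(/[CH:3]=[CH:7]/CC#N)[O:8][C:1]#[N:6]>>C[C:9](C)=[CH:3][C@H:7](CC#N)[N:6]=[C:1]=[O:8]`. C9 carries two methyl groups and is bonded to O8. O8 carries C1, and C1 is triple-bonded to N6. C3 and C7 share the double bond, and C7 bears a cyanomethyl group.

The step drawn here, read from left to right, is a [3,3]-sigmatropic rearrangement of an allylic cyanate or thiocyanate to an isocyanate or isothiocyanate.

Which bonds must change? N6-C7 forms and O8-C9 breaks. C3-C7 drops to a single bond, C1-N6 drops to a double bond, C9-C3 rises to a double bond, and C1-O8 rises to a double bond. At the transition state, the six atoms C9, C3, C7, N6, C1 and O8 form a ring.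

What would you expect from these structures alone? The forecaster pictured a concerted shift in which no charges or radicals had to develop. The forecaster reasoned that the breaking bond was a weak one to a tertiary carbon. The two methyl groups on C9 were expected to help that bond break. For the overall energy, the forecaster argued that the new bond to nitrogen at a secondary carbon should be stronger than the lost bond to oxygen at a tertiary carbon. The isocyanate unit was also expected to be considerably more stable than the cyanate ester. The forecaster concluded that the step should run clearly downhill.

Now you need a convention: unless the sentence names something else, read every energy as electronic energy at ωB97M-V/def2-TZVP on geometries from B3LYP-D3(BJ)/def2-SVP in the gas phase and every barrier as measured from the reactant at its lowest located minimum. How high is the climb? The calculation arrives at a 16.1 kcal/mol barrier at ωB97M-V/def2-TZVP//B3LYP-D3(BJ)/def2-SVP in the gas phase, in electronic energy, above the reactant at its lowest located minimum. The blind forecast of 19.0 kcal/mol for the barrier in electronic energy above the reactant at its lowest located minimum at ωB97M-V/def2-TZVP//B3LYP-D3(BJ)/def2-SVP in the gas phase was 2.9 kcal/mol too high.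

What if you keep the structures and change the method? Here, with the saddle point and the minima on both sides kept as optimised at B3LYP-D3(BJ)/def2-SVP, the barrier in electronic energy above the reactant at its lowest located minimum in the gas phase comes to 10.5 kcal/mol at B3LYP-D3(BJ)/def2-SVP, 11.6 kcal/mol at B3LYP/6-31G(d), 18.6 kcal/mol at M06-2X/6-311+G(d,p), 19.0 kcal/mol at M06-2X/def2-TZVP and 16.1 kcal/mol at ωB97M-V/def2-TZVP. How far does each change move the number from where you began? In electronic energy in the gas phase, the change from B3LYP-D3(BJ)/def2-SVP to B3LYP/6-31G(d)//B3LYP-D3(BJ)/def2-SVP raises the barrier, counted from the reactant at its lowest located minimum, by 1.1 kcal/mol. Next, in electronic energy in the gas phase, the change from B3LYP-D3(BJ)/def2-SVP to M06-2X/6-311+G(d,p)//B3LYP-D3(BJ)/def2-SVP raises the barrier, counted from the reactant at its lowest located minimum, by 8.1 kcal/mol. And in the remaining comparison, in electronic energy in the gas phase, the change from B3LYP-D3(BJ)/def2-SVP to M06-2X/def2-TZVP//B3LYP-D3(BJ)/def2-SVP raises the barrier, counted from the reactant at its lowest located minimum, by 8.5 kcal/mol.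

What does a surrounding medium do? The barrier, counted from the reactant at its lowest located minimum, falls by 2.0 kcal/mol on the way from the gas phase into a conductor-like polarizable continuum model of acetonitrile, at B3LYP-D3(BJ)/def2-SVP, in electronic energy. With a second model of the same solvent, the barrier, counted from the reactant at its lowest located minimum, falls by 2.6 kcal/mol on the way from the gas phase into the SMD (solvation model based on density) continuum model of acetonitrile, at B3LYP-D3(BJ)/def2-SVP, in electronic energy. For the other solvent, the barrier, counted from the reactant at its lowest located minimum, falls by 1.4 kcal/mol on the way from the gas phase into the SMD (solvation model based on density) continuum model of toluene, at B3LYP-D3(BJ)/def2-SVP, in electronic energy.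

Where does the step lead? The path ends with a -23.9 kcal/mol reaction energy at ωB97M-V/def2-TZVP//B3LYP-D3(BJ)/def2-SVP in the gas phase, in electronic energy, between the minima at the two ends of the path. The step also has a -23.8 kcal/mol reaction energy at ωB97M-V/def2-TZVP//B3LYP-D3(BJ)/def2-SVP in the gas phase, in electronic energy, between the reactant and the product, each at its lowest located minimum. The calculation adds a -28.8 kcal/mol reaction energy at B3LYP-D3(BJ)/def2-SVP in the gas phase, in electronic energy, between the minima at the two ends of the path. On where the step ends, the blind forecast of -19.0 kcal/mol for the reaction energy in electronic energy between the reactant and the product, each at its lowest located minimum at ωB97M-V/def2-TZVP//B3LYP-D3(BJ)/def2-SVP in the gas phase was 4.8 kcal/mol too high.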